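The forecaster could see the structures of this step and was told which bonds change; it could see no energy, no length and no charge from the calculation. What lay in front of it was this: `O=[C:3]1[CH2:9][C@:2](c2ccccc2)(c2ccccc2F)[O:1]1>>O=[C:3]=[O:1].Fc1ccccc1[C:2](c1ccccc1)=[CH2:9]`. The step drawn here, read from left to right, is a loss of carbon dioxide from a beta-lactone ([2+2] cycloreversion to an alkene). The drawn reactant holds a four-membered ring. Its members are O1, C2, C9 and C3, in that order. C3 carries the carbonyl oxygen, C9 is a methylene carbon, and C2 bears a phenyl ring and a fluorophenyl ring. Two bonds break, C9-C3 and C2-O1; C9-C2 rises to a double bond, and O1-C3 rises to a double bond in the carbon dioxide. That much is drawing. What has to be known beyond it? How far each breaking bond has gone at the saddle point, where that point sits between the two ends, and how high it lies.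

The forecaster reasoned that the two bonds would break to unequal degrees. It expected C2 to take on positive charge as C2-O1 stretched, with both aryl rings stabilising that charge. It thought that C2-O1 would therefore be essentially broken at the saddle point. The forecaster argued that C9-C3 would be clearly elongated yet only partly broken, since the methylene carbon C9 would stabilise charge poorly. The forecaster judged that a saddle point with one bond nearly gone and the other partly broken would be central. For the height, it reasoned that the stabilisation at C2 would cheapen the carbon-oxygen cleavage. It also reasoned that a bond to oxygen would still have to be largely severed with nothing around to support the separating charges. The forecaster inferred a barrier from these two opposing considerations.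

Does the path have a saddle point of the right kind? The structure found there has a single imaginary frequency of 608i cm-1. How far has C9-C3 stretched? The bond starts at a C9-C3 distance of 1.52 Å at the reactant end of the path and stands at a C9-C3 distance of 1.67 Å at the transition state. The forecast of 1.85 Å for C9-C3 was 0.18 Å too long. Now the carbon-oxygen bond of the ring. The distance goes from a C2-O1 distance of 1.47 Å at the reactant end of the path to a C2-O1 distance of 2.31 Å at the transition state. The forecast of 2.20 Å for C2-O1 was 0.11 Å too short, which counts as a hit.

A distance is still only a distance. How much bonding remains at it? Bond orders are Wiberg bond orders in the IAO basis and charges are IAO charges, at B3LYP-D3(BJ)/def2-SVP. The saddle point has a bond order of 0.71 for C9-C3 at the transition state and a bond order of 0.13 for C2-O1. The other two ring bonds carry a bond order of 1.14 for C9-C2 and a bond order of 1.47 for O1-C3. And the motion across the saddle point, how is it shared? C9-C3 makes up 61% of the stretching of the two breaking bonds in the imaginary mode, and C2-O1 makes up 39% of the stretching of the two breaking bonds in the imaginary mode. How far has each breaking bond come along its own change? C9-C3 has made 26% of its change in bond order at the transition state, and C2-O1 has made 85% of its change in bond order. Where does that leave the saddle point between the two ends? The two breaking bonds have made 55% of their change in bond order on average, and the structure has a synchronicity of 0.46 at the transition state. The blind forecast that the transition state would be central holds: this is a central transition state. As for the sequence, along the path C2-O1 changes before C9-C3. The path runs in one stage.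

What remains is the height, and the energy needs its convention stated. Barriers are counted from the minimum at the reactant end of the path; unless something else is named they are given in electronic energy, in the gas phase, at ωB97M-V/def2-TZVP//B3LYP-D3(BJ)/def2-SVP. Across the whole step the calculation has a reaction energy of -12.1 kcal/mol in electronic energy between the minima at the two ends of the path at ωB97M-V/def2-TZVP//B3LYP-D3(BJ)/def2-SVP in the gas phase. How much does a surrounding continuum change the climb? Going from the gas phase to a conductor-like polarizable continuum model of toluene at B3LYP-D3(BJ)/def2-SVP, in electronic energy, lowers the barrier, counted from the reactant at its lowest located minimum, by 3.7 kcal/mol. Going from the gas phase to a conductor-like polarizable continuum model of acetonitrile at B3LYP-D3(BJ)/def2-SVP, in electronic energy, lowers the barrier, counted from the reactant at its lowest located minimum, by 7.2 kcal/mol. How much does the height vary with the method? Keeping the structures of the saddle point and of the minima on both sides as B3LYP-D3(BJ)/def2-SVP gave them, the barrier in electronic energy above the minimum at the reactant end of the path in the gas phase is 29.7 kcal/mol at B3LYP-D3(BJ)/def2-SVP, 28.4 kcal/mol at B3LYP-D3(BJ)/6-31G(d), 25.3 kcal/mol at B3LYP-D3(BJ)/def2-TZVP, 40.2 kcal/mol at M06-2X/6-31G(d) and 36.9 kcal/mol at ωB97M-V/def2-TZVP. The blind forecast of 32.0 kcal/mol for the barrier in electronic energy above the minimum at the reactant end of the path at ωB97M-V/def2-TZVP//B3LYP-D3(BJ)/def2-SVP in the gas phase was 4.9 kcal/mol too low.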